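I take the step as drawn: `c1(N)c(Cl)cc(C(NCC[N:6]([C@H](C)c2ccccc2)C)=O)c(c1)OC.C([CH2:3][Br:2])=C>>C=C[CH2:3][N@+:6](C)(CCNC(=O)c1cc(Cl)c(N)cc1OC)[C@H](C)c1ccccc1.[Br-:2]`. N6 carries three carbon groups: a methyl group, a carbon bearing a methyl group and a phenyl ring, and a two-carbon chain. That chain ends at an amide nitrogen, and the amide joins a ring with chlorine, amino and methoxy groups. C3 is a methylene carbon. Br2 sits on it, and its other neighbour is a carbon of the terminal double bond. In the product N6 has four carbon groups and a positive charge, and bromide stands alone. N6-C3 forms. C3-Br2 breaks. The change drawn is a halide displacement at carbon by a tertiary amine.

So one saddle point, and I ask what its barrier is. How high is it? Does the number move when I change the kind of energy? Does it move when I change the zero of the count?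

A neural network potential named OrbMol v2 yielded the energies and coordinates. I need a number now, and I fix the convention: numbers mean gas-phase electronic energy, counted from the isolated molecules, save where noted. I begin with the bare electronic energy. The saddle point stands at a barrier of 16.5 kcal/mol in electronic energy above the separated molecules. The path started from one initial conformer.

Now the kind of energy. I go straight to free energy, with low modes after Grimme. In that treatment each vibration's entropy lies between that of a harmonic oscillator and that of a free rotor, the softer vibration lying closer to the rotor, while zero-point energy and enthalpy stay harmonic. Here, the barrier from the separated molecules rises by 16.5 kcal/mol once free energy (low modes after Grimme, 1 atm and 298 K) is used instead of electronic energy. I note the result as a barrier of 33.0 kcal/mol in free energy above the isolated molecules.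

Now the zero. I have counted with the two molecules apart. The other zero has the two partners held as one assembly. In electronic energy I write a barrier of 25.2 kcal/mol in electronic energy above the complex of both partners. I compare the two zeros directly: from the complex of both partners the electronic barrier is 8.7 kcal/mol higher than from the isolated molecules. In free energy the calculation shows a barrier of 27.6 kcal/mol in free energy above the two partners' complex. The potential aims to copy ωB97M-V in def2-TZVPD.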